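`CC(C)O[C:2](=[CH2:6])[CH-:1][N+:8]#[C:4]C`

The bond I have to make is C4-C6, and no bond is drawn as breaking: `CC(C)O[C:2](=[CH2:6])[CH-:1][N+:8]#[C:4]C>>CC(C)O[C:2]1=[CH:1][N:8]=[C:4](C)[CH2:6]1`. I read the left side. C2 carries an oxygen bearing an isopropyl group, and it has a double bond to C6, a methylene end. C2 is also joined to C1. C1 bears one hydrogen and the formal minus charge. N8 bears the formal plus charge. It is bonded to C1 and has a triple bond to C4. C4 carries a methyl group. So the chain runs C6, C2, C1, N8, C4, and its two ends are the atoms that the new bond joins.

Now the right side. C4-C6 closes the ring. C2-C6 drops to a single bond. C1-C2 rises to a double bond. C4-N8 goes from triple to double as drawn. Both formal charges are gone. The hydrogen count stays put: C1 keeps one and C6 keeps two. The ring in the drawn product holds five atoms, four carbons and one nitrogen. One molecule closes on itself, with every atom kept.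

The step drawn here, read from left to right, is a 1,5-electrocyclisation of a C-vinyl nitrile ylide.

The drawing ends there. It tells me which atoms change partners. It gives me neither a height nor a position for the saddle point. For those I turn to the calculation, and I fix my terms. Barriers are counted from the minimum at the reactant end of the path; unless something else is named they are given in electronic energy, in the gas phase, at B3LYP-D3(BJ)/def2-SVP. The bond orders are of Wiberg's kind, in the IAO basis. The path runs in one stage.

I keep my eye on C4-C6, the one bond that forms. 1% into the stretch of the path in which the bonds change, the electronic energy at B3LYP-D3(BJ)/def2-SVP in the gas phase stands at 8.4 kcal/mol above the minimum at the reactant end of the path; C4-C6 is 2.80 Å long (bond order 0.13).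

Where does the transition state lie? The transition state lies at 30% of the stretch of the path in which the bonds change. How long is C4-C6 there? 30% into the stretch of the path in which the bonds change, the electronic energy at B3LYP-D3(BJ)/def2-SVP in the gas phase stands at 11.5 kcal/mol above the minimum at the reactant end of the path; C4-C6 is 2.47 Å long (bond order 0.29). How high is the barrier? The calculation gives an 11.5 kcal/mol barrier in electronic energy above the minimum at the reactant end of the path at B3LYP-D3(BJ)/def2-SVP in the gas phase. Beside it stands a 9.5 kcal/mol barrier in electronic energy above the minimum at the reactant end of the path at ωB97M-V/def2-TZVP//B3LYP-D3(BJ)/def2-SVP in the gas phase. How far has the bond change come at the transition state? Judged by how far the bond change has come at the transition state, 23% (under 40% early, over 60% late), the transition state is early; the per cent of the stretch says where it lies on the way, which is another measure.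

I stay with C4 and C6, on the other side of the transition state. 48% into the stretch of the path in which the bonds change, the electronic energy at B3LYP-D3(BJ)/def2-SVP in the gas phase stands at 8.4 kcal/mol above the minimum at the reactant end of the path; C4-C6 is 2.24 Å long (bond order 0.51).

The point at 48% of that stretch is not the path's end: its energy stands 51.9 kcal/mol above the minimum at the product end of the path. The step comes out with a -43.5 kcal/mol reaction energy in electronic energy between the minima at the two ends of the path at B3LYP-D3(BJ)/def2-SVP in the gas phase. For steps of this kind the more reliable ωB97M-V/def2-TZVP puts the reaction energy about 8 kcal/mol lower than B3LYP-D3(BJ)/def2-SVP does, which would make it about -52 kcal/mol for this step.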